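Two molecules meet here: the cyclic nitrone `C[C:3]1=[N+:7]([O-:5])CCC1` and a disubstituted alkyne, in one member `C[C:6]#[C:1]SC` and in the other `C[C:6]#[C:1]CC`. In the nitrone, C3 carries a methyl group and is double-bonded to N7, which bears O5. C3 and N7 both belong to a five-membered ring. In the alkyne, C6 carries a methyl group in both members, while C1 carries the methylthio group in one and the ethyl group in the other. The reaction drawn for the methylthio member is `C[C:3]1=[N+:7]([O-:5])CCC1.CS[C:1]#[C:6]C>>CS[C:1]1=[C:6](C)[O:5][N:7]2CCC[C@:3]21C`. C3-C1 forms and O5-C6 forms, and the new ring holds five atoms: C3, N7, O5, C6 and C1. The one change sits on C1, an atom that gains a bond.

What should sulfur on that carbon do? The forecaster assumed that the ethyl group would do little to the alkyne orbitals. The forecaster reasoned that the sulfur lone pair would push up the occupied frontier orbital of the triple bond. It reasoned that sulfur would also pull down the unoccupied one. Both shifts should shrink the orbital gaps with the nitrone. The forecaster also thought that the polarised triple bond would prefer C6 on C3, the opposite of the connectivity drawn. It concluded that the gap effect would outweigh this mismatch and that the methylthio member should have the lower barrier. It guessed a figure for the difference between the two barriers as well.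

Now the two barriers. Unless something else is named, an energy here is an electronic energy at ωB97M-V/def2-TZVP on geometries from B3LYP-D3(BJ)/def2-SVP in the gas phase and a barrier is counted from the separated molecules. The blind forecast that the methylthio member would have the lower barrier holds: the barrier in electronic energy above the separated molecules at ωB97M-V/def2-TZVP//B3LYP-D3(BJ)/def2-SVP in the gas phase for the ethyl member, 15.9 kcal/mol, is higher than that for the methylthio member, 10.5 kcal/mol. Set side by side, the barrier in electronic energy above the separated molecules at ωB97M-V/def2-TZVP//B3LYP-D3(BJ)/def2-SVP in the gas phase of the methylthio member lies 5.4 kcal/mol below that of the ethyl member. The blind forecast of 1.5 kcal/mol for the gap by which the methylthio member would lie below the other, both barriers taken in electronic energy above the separated molecules at ωB97M-V/def2-TZVP//B3LYP-D3(BJ)/def2-SVP in the gas phase, came out 3.9 kcal/mol too small.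

What do the transition states look like? The varied group sits on C1. The bond to ask about next is C3-C1. In the calculation, C3-C1 at the transition state of the methylthio member, 2.26 Å, is longer than that bond at the transition state of the ethyl member, 2.20 Å. The other new bond reaches C6, the second alkyne carbon. There, O5-C6 at the transition state of the ethyl member, 2.10 Å, is longer than that bond at the transition state of the methylthio member, 2.03 Å.

The bond orders are of Wiberg's kind, in the IAO basis, at B3LYP-D3(BJ)/def2-SVP. How far has each new bond come in the two members? The two members are about the same in the share of its change in bond order that C3-C1 has made and the share of its change in bond order that O5-C6 has made, all at the transition state. Within the methylthio member, at the transition state of the methylthio member, O5-C6 and C3-C1 are about equally far along. The transition state is early in both members.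

Each path ends at a fused bicycle, for the methylthio member `CS[C:1]1=[C:6](C)[O:5][N:7]2CCC[C@@:3]12C`, with C3 bonded to C1, N7, the methyl group and a ring methylene. For these two products, the reaction energy in electronic energy between the separate, relaxed molecules of the two sides at ωB97M-V/def2-TZVP//B3LYP-D3(BJ)/def2-SVP in the gas phase for the ethyl member, -46.1 kcal/mol, is higher than that for the methylthio member, -50.5 kcal/mol.

A second reading of the barriers comes from the geometries' own method: the barrier in electronic energy above the separated molecules at B3LYP-D3(BJ)/def2-SVP in the gas phase for the ethyl member, 11.5 kcal/mol, is higher than that for the methylthio member, 5.9 kcal/mol.

How does the barrier stand beside the C3-C1 distance at the transition state?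

In this pair the lower barrier in electronic energy above the separated molecules at ωB97M-V/def2-TZVP//B3LYP-D3(BJ)/def2-SVP in the gas phase goes with the longer C3-C1 distance at the transition state.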